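Notes to self on the nitrile oxide plus fluoroquinone fork. Start from the drawings. The dipole `C[C:7]#[N+:5][O-:8]` has a methyl group on C7, then N5 with the formal positive charge and O8 with the negative one. The quinone `O=C1C=CC(=O)[CH:6]=[C:10]1F` is a six-membered ring with two carbonyl groups and two ring double bonds. One of them, C6-C10, carries the fluorine on C10 and a hydrogen on C6. For the other double bond the labelling is `O=C1C=C(F)C(=O)[CH:1]=[CH:9]1`: C1 and C9 each bear a hydrogen, C1 sits next to the carbonyl group that also adjoins the fluorinated carbon, and C9 sits next to the other carbonyl group.

The fork has four branches, and in each the reacting atoms form a ring of five atoms at the transition state. On path 3, C7-C10 forms and O8-C6 forms, giving `C[C:7]1=[N:5][O:8][C@H:6]2C(=O)C=CC(=O)[C@@:10]12F`. On path 1, C7-C9 forms and O8-C1 forms, giving `C[C:7]1=[N:5][O:8][C@H:1]2C(=O)C(F)=CC(=O)[C@@H:9]12`. On path 4, C7-C6 forms and O8-C10 forms, giving `C[C:7]1=[N:5][O:8][C@:10]2(F)C(=O)C=CC(=O)[C@H:6]12`, with oxygen and fluorine on one carbon. On path 2, C7-C1 forms and O8-C9 forms, giving `CC1=NO[C@@H]2C(=O)C=C(F)C(=O)[C@H]12`.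

What would one expect from the structures alone? The forecaster reasoned that the carbon end of the dipole would reach for the more electrophilic alkene carbon, which is probably mistaken, since the nucleophilic end of a nitrile oxide is the oxygen. It reasoned that fluorine would feed lone-pair density into its own double bond and dull it, and that a trisubstituted alkene should be the more reluctant partner. Both paths on the fluorinated bond were therefore expected to have the higher barriers. Between those two, the forecaster judged that path 4 should come below path 3, because it would send the carbon end to the open C6 and put oxygen and fluorine on one carbon. On the other double bond the forecaster argued, mistakenly, that fluorine's donation would temper the carbonyl group next to C1, and that C9 would thereby be less activated than C1; the donation in fact reaches the carbonyl group next to C9. Path 2 was thus expected to sit slightly under path 1.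

Convention for the energies: what follows is electronic energy at ωB97M-V/def2-TZVP on geometries from B3LYP-D3(BJ)/def2-SVP in the gas phase wherever nothing else is named, with each barrier counted from the separated molecules. The ranking: the blind forecast that the barriers would rise in the order path 2, path 1, path 4 and path 3 holds as far as the calculation tells them apart: in rising order of the barrier in electronic energy above the separated molecules at ωB97M-V/def2-TZVP//B3LYP-D3(BJ)/def2-SVP in the gas phase: path 1, 7.6 kcal/mol, and path 2, 7.8 kcal/mol, and path 4, 8.3 kcal/mol, about the same; path 3, 12.1 kcal/mol.

For the pair on the hydrogen-bearing double bond, the barrier in electronic energy above the separated molecules at ωB97M-V/def2-TZVP//B3LYP-D3(BJ)/def2-SVP in the gas phase of path 1 and that of path 2 lie 0.2 kcal/mol apart, which counts as about the same. Against the fluorinated-carbon attack, the barrier in electronic energy above the separated molecules at ωB97M-V/def2-TZVP//B3LYP-D3(BJ)/def2-SVP in the gas phase of path 1 lies 4.5 kcal/mol below that of path 3.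

Now the saddle points themselves. A note on terms: by bond order is meant the Wiberg bond order in the IAO basis, at B3LYP-D3(BJ)/def2-SVP. As for position, the transition state is early in all four paths. Path by path: on average the two forming bonds stand at 34% of their change in bond order at the transition state of path 3; on average the two forming bonds stand at 31% of their change in bond order at the transition state of path 1. Then on average the two forming bonds stand at 28% of their change in bond order at the transition state of path 4, and on average the two forming bonds stand at 31% of their change in bond order at the transition state of path 2. Path 3 also shows a synchronicity of 0.88 at the transition state of path 3, and path 4 shows a synchronicity of 0.81 at the transition state of path 4.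

The product side, in rising order of the reaction energy in electronic energy between the separate, relaxed molecules of the two sides at ωB97M-V/def2-TZVP//B3LYP-D3(BJ)/def2-SVP in the gas phase: path 4, -48.9 kcal/mol; path 1, -41.9 kcal/mol, and path 2, -41.5 kcal/mol, about the same; path 3, -38.3 kcal/mol.

Verdict to remember: path 1 and path 2 lie too close to name a winner.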